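What barrier does this reaction have, and what margin do I keep on a further reaction of its class?

Let us begin with the drawing, and with what sits on and next to the reacting atoms: `Cl[C:4]([CH:8]=[CH2:3])=[CH2:6].N#C[C:7]#[C:2]C#N>>N#C[C:7]1=[C:2](C#N)[CH2:6][C:4](Cl)=[CH:8][CH2:3]1`.

As drawn, from left to right, this step is a Diels-Alder reaction with an alkyne as the dienophile.

The four-carbon molecule `[CH2:3]=[CH:8][C:4](=[CH2:6])Cl` is the diene. Its two ends, C3 and C6, are methylene ends, each with two hydrogens and no other group. Next to C6 stands C4, which carries the chlorine atom. Next to C3 stands C8, which carries one hydrogen. As drawn, the diene has its double bonds at C4-C6 and C3-C8, and the single bond C8-C4 joins them.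

The other molecule, `N#C[C:7]#[C:2]C#N`, is the alkyne. Its carbons C7 and C2 are joined by a triple bond, and each of them carries one cyano group, with no hydrogen on either. The two ends of the alkyne therefore carry the same group.

Now to the bonds that change. Two bonds form: C3-C7 joins one end of the diene to one alkyne carbon, and C6-C2 joins the other end to the other alkyne carbon. In the same step, C3-C8 drops to a single bond, C4-C6 drops to a single bond, and C8-C4 rises to a double bond. The triple bond C7-C2 becomes a double bond.

What is new in the product `N#C[C:7]1=[C:2](C#N)[CH2:6][C:4](Cl)=[CH:8][CH2:3]1` is a six-membered ring of carbon atoms with two double bonds in it. One double bond bears a cyano group on each of its carbons. The other bears the chlorine atom on one carbon and a hydrogen on the other. The methylene carbons C3 and C6 keep their two hydrogens each and separate the two double bonds in the ring.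

Both barriers count from the separated molecules, at B3LYP-D3(BJ)/def2-SVP, with geometries and harmonic frequencies of that level, as ideal gases at 298.15 K and 1 atm each; in this class two molecules meet at the saddle point. The Gibbs free energy of activation is the electronic barrier plus the changes in zero-point energy and thermal enthalpy, plus the entropy term, which is minus the temperature times the change in entropy. 12.6 kcal/mol in electronic energy, 24.2 kcal/mol in free energy: a correction of +11.6 kcal/mol. The entropy term alone comes to +11.3 kcal/mol: at the saddle point two molecules move as one unit, and free motion has turned into vibration. 78 reactions counted for the class: a median correction of +12.2 kcal/mol, four in five between +11.3 kcal/mol and +12.6 kcal/mol; here it lies inside that range. Adding 12.2 kcal/mol to the electronic barrier of each of these reactions gave the one in free energy to within 0.9 kcal/mol in at least four cases in five: the margin to keep. This reaction's own sum, 24.8 kcal/mol, misses the computed 24.2 kcal/mol by 0.6 kcal/mol: inside the margin.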